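In `CC(C)O[C:7](=[O:6])[CH:9]=[C:10]=[O:3].C1COC([CH:4]=[O:5])O1>>CC(C)O[C:7]1=[CH:9][C:10](=[O:3])[O:5][C@@H:4](C2OCCO2)[O:6]1` two bonds have to be made, O6-C4 and C10-O5, and no bond is lost outright. As drawn, from left to right, this step is a [4+2] cycloaddition of an alpha-oxoketene with a carbonyl compound to a 1,3-dioxin-4-one.

The left-hand molecule `CC(C)O[C:7](=[O:6])[CH:9]=[C:10]=[O:3]` is an isopropyl ester that carries a ketene unit on its carbonyl carbon C7: O6 is the ester's carbonyl oxygen, C9 bears one hydrogen, and C10 is the ketene carbon, with O3 as its oxygen. The atoms O6, C7, C9 and C10 make up the four-atom chain of the ring closure. Its partner `[O:5]=[CH:4]C1OCCO1` is an aldehyde, and C4 and O5, the carbon and oxygen of its formyl group, are the two-atom part. At C4 sit one hydrogen and a dioxolane ring, attached through the ring carbon between that ring's two oxygens. At C7 sits the isopropoxy group.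

The right-hand molecule `CC(C)O[C:7]1=[CH:9][C:10](=[O:3])[O:5][C@@H:4](C2OCCO2)[O:6]1` holds a six-membered ring of C7, C9, C10, O5, C4 and O6. The new bond O6-C4 joins one end of the chain to the formyl carbon, and the new bond C10-O5 joins the other end to the formyl oxygen. In the drawing of this product, C4-O5 drops to a single bond, O6-C7 drops to a single bond, C9-C10 drops to a single bond, and C7-C9 rises to a double bond. C4 lies between the ring oxygens O5 and O6 and is a stereocentre, drawn in one configuration. C10 is the ring's carbonyl carbon, with O3 outside the ring.

Both reaction energies are differences between the separate, relaxed molecules of the two sides, product side less reactant side; in this class two molecules become one; energies, geometries and harmonic frequencies alike come from B3LYP-D3(BJ)/def2-SVP, gas phase; each species counts as an ideal gas at 1 atm, 298.15 K. This step has an electronic reaction energy of -26.4 kcal/mol; in free energy it stands at -6.8 kcal/mol: a correction of +19.6 kcal/mol. Two molecules end as one, so free motion has turned into vibration: the entropy term alone comes to +16.0 kcal/mol; the remaining +3.6 kcal/mol of the correction comes from zero-point energy and thermal enthalpy. Whatever the class, over 22,021 computed steps in which two molecules become one, the largest with 28 non-hydrogen atoms, the corrections centre on a median of +18.1 kcal/mol, with four in five between +16.1 kcal/mol and +19.7 kcal/mol; a step of an unknown class can go by this: add 18.1 kcal/mol to its electronic reaction energy, give or take 2.0 kcal/mol. That count is mostly of cycloadditions, though, and a whole class of any kind can lie outside its margin, often at about 15 kcal/mol. Counting this class alone, 473 steps give a median correction of +19.7 kcal/mol, four in five between +18.8 kcal/mol and +20.5 kcal/mol; the step told here stands inside that range. The finer rule puts the reaction energy in free energy of a further step of the class at its electronic reaction energy plus 19.7 kcal/mol, margin 0.9 kcal/mol, as far as that range reaches from the median; neither margin says how accurate a reaction energy is at this level: each measures the spread of the correction. The coarser rule, worked on this step, gives -8.3 kcal/mol where the calculation has -6.8 kcal/mol: 1.5 kcal/mol apart, inside the coarser rule's margin of 2.0 kcal/mol. By the class's rule the estimate is -26.4 kcal/mol plus 19.7 kcal/mol, or -6.7 kcal/mol: a gap of 0.1 kcal/mol to the computed -6.8 kcal/mol, inside that rule's margin of 0.9 kcal/mol; the nearer estimate is the class's.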